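`C[Si](C)(C)Cc1ccc(-[c:4]2[n:5][s:2][c:7](=O)[o:1]2)o1>>C[Si](C)(C)Cc1ccc([C:4]#[N+:5][S-:2])o1.O=[C:7]=[O:1]`

`O=[c:7]1[o:1][c:4](-c2ccc(-c3cc(F)cc(F)c3)o2)[n:5][s:2]1>>O=[C:7]=[O:1].Fc1cc(F)cc(-c2ccc([C:4]#[N+:5][S-:2])o2)c1`

As drawn, from left to right, either reaction is a loss of carbon dioxide from a 1,3,4-oxathiazol-2-one to a nitrile sulfide.

The single change between the two structures is the group on the furan ring: the (trimethylsilyl)methyl member carries a methylene linked to a silicon atom with three methyl groups, and the 3,5-difluorophenyl member carries a benzene ring, bound directly to the furan, with fluorine on the two carbons meta to that link. Everything else is drawn alike. Each molecule is a furan joined through one ring carbon to a five-membered heterocycle and through the other carbon beside the furan oxygen to the varied group. The heterocycle consists of O1, C4, N5, S2 and C7; the furan is attached at C4, and C7 bears an exocyclic oxygen as a carbonyl group. In both reactions two bonds break, C4-O1 and S2-C7, and no new bond forms between atoms that were apart. C7-O1 rises to a double bond, and C4-N5 rises to a triple bond. The varied group stands on no atom that gains or loses a bond and on no neighbour of one: the furan carbon that carries it is separated from C4 by the furan oxygen and the furan carbon attached to C4. The products are carbon dioxide, which holds C7, O1 and the exocyclic oxygen, and a nitrile sulfide on the furan, in which C4 is joined to N5 and N5 to S2, with a formal positive charge on N5 and a formal negative charge on S2; the varied group stays on its furan carbon.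

The barriers are given in electronic energy, all of them at B3LYP-D3(BJ)/def2-SVP; the energies in both media rest on the geometries optimised in the gas phase; either member's barrier starts from the reactant at its lowest located minimum; gaps of 1.0 kcal/mol or less are left uncalled.

For the (trimethylsilyl)methyl member the barrier in the gas phase is 32.5 kcal/mol, for the 3,5-difluorophenyl member it is 35.4 kcal/mol; the (trimethylsilyl)methyl member's is the lower by 2.9 kcal/mol.

In a conductor-like polarizable continuum model of toluene the calculation gives 31.2 kcal/mol for the (trimethylsilyl)methyl member and 35.5 kcal/mol for the 3,5-difluorophenyl member, a gap of 4.3 kcal/mol with the (trimethylsilyl)methyl member as the lower.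

Set against the gas phase, the conductor-like model of toluene moves the (trimethylsilyl)methyl member's barrier by -1.3 kcal/mol and the 3,5-difluorophenyl member's by +0.1 kcal/mol; with its sign, as the 3,5-difluorophenyl member's barrier less the (trimethylsilyl)methyl member's, the gap reads +2.9 kcal/mol and then +4.3 kcal/mol: a move of 1.4 kcal/mol.

Taking the counted pairs of the class together, 189 pairs of 157 reactions, a single barrier moves by a median of 0.5 kcal/mol, the gap of a pair by a median of 0.3 kcal/mol, signs left aside; eight of ten gaps stay within 0.6 kcal/mol; the order that is called in the gas phase, in 73 pairs, stands in the conductor-like model of toluene in 63, is turned round in none and is too close to call in 10; this pair is one of those counted.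

If a further pair of this class is in question, the estimate of the gap in the conductor-like model of toluene is the gap in the gas phase, to within 0.6 kcal/mol in eight cases of ten; a single barrier moves further, though by less than twice as much: 0.5 kcal/mol in the median against 0.3 kcal/mol; how true the continuum model is lies outside these numbers.

With 1.4 kcal/mol, the move of this pair's gap lies beyond the allowance of 0.6 kcal/mol; the pair's order holds: the (trimethylsilyl)methyl member has the lower barrier in the gas phase and in the conductor-like model of toluene.

How often such an estimate holds was counted on some computed cases of the class; for further cases it may hold less often.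

With the geometries unchanged, a better level, ωB97M-V/def2-TZVP, gives gas-phase barriers of 39.5 kcal/mol for the (trimethylsilyl)methyl member and 43.9 kcal/mol for the 3,5-difluorophenyl member.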